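`Fc1ccc([C:6]#[N+:3][O-:9])cc1.COC[CH:2]=[CH2:8]`

The reacting atoms form a ring of five: C6, N3 and O9 of one partner, C2 and C8 of the other. The first partner is `Fc1ccc([C:6]#[N+:3][O-:9])cc1`. In it C6 carries the fluorophenyl group and is drawn with a triple bond to N3, which bears a formal positive charge; O9, at the end of the chain, bears the formal negative charge. The second partner is `COC[CH:2]=[CH2:8]`, an alkene whose C2 carries the methoxymethyl group and whose C8 is an unsubstituted methylene end. The product, `COC[C@H:2]1[C:6](c2ccc(F)cc2)=[N:3][O:9][CH2:8]1`, is a five-membered ring that holds all five labelled atoms.

Comparing the drawn structures gives the list of changes. C6-C2 forms, and it joins the carbon that bears the aryl group to the substituted carbon of the alkene. O9-C8 forms, and it ties the oxygen end to the methylene end. The triple bond C6-N3 drops to a double bond. The double bond C2-C8 drops to a single bond. The aryl ring, the fluorine and the ether side chain are drawn the same on both sides of the arrow.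

Several things remain open once the bonds are named. How long are the two new bonds at successive places along the path, and what bond order does each have there? Where in the course of the bond changes does the transition state lie? How high is the barrier? Is the change spread over one stage or over several?

Two conventions are needed to follow the path. For the bonds, bond orders are Wiberg bond orders in the IAO basis. For the energies, what follows is electronic energy at B3LYP-D3(BJ)/def2-SVP in the gas phase wherever nothing else is named, with each barrier counted from the complex of the two partners.

The place to look in the molecule is the pair of gaps between the partners, one from C6 to C2 and one from O9 to C8. 26% into the stretch of the path in which the bonds change, the electronic energy at B3LYP-D3(BJ)/def2-SVP in the gas phase stands at 17.4 kcal/mol above the complex of the two partners; C6-C2 is 2.39 Å long (bond order 0.17), O9-C8 is 2.37 Å long (0.15).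

The next thing to locate is the top of the energy profile, and here the transition state lies at 39% of the stretch of the path in which the bonds change. In terms of the bonds, judged by how far the bond changes have come, the transition state is early. At this point the optimised path has a barrier in electronic energy above the complex of the two partners at B3LYP-D3(BJ)/def2-SVP in the gas phase that comes to 19.0 kcal/mol. A single-point energy on the same geometries yields a barrier in electronic energy above the complex of the two partners at ωB97M-V/def2-TZVP//B3LYP-D3(BJ)/def2-SVP in the gas phase that comes to 21.7 kcal/mol.

Beyond the saddle point the same two gaps are worth a second reading, now with attention to the lengths, to the bond orders and to the energy. 49% into the stretch of the path in which the bonds change, the electronic energy at B3LYP-D3(BJ)/def2-SVP in the gas phase stands at 17.8 kcal/mol above the complex of the two partners; C6-C2 is 2.13 Å long (bond order 0.45), O9-C8 is 2.14 Å long (0.37).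

How far along does each new bond pass the midpoint of its own change? For the carbon-carbon bond, C6-C2 reaches half of its change at 51% of the stretch of the path in which the bonds change. For the bond to oxygen, O9-C8 reaches half of its change at 57% of that stretch.

There remains the question of how the changes are distributed over the whole course from the complex to the ring. On this the calculation finds that along the path the bonds change in one stage.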